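`CN(C)C(=O)C[N+:1]([B-:3](F)(F)[CH2:7][CH:4]=[CH2:6])=[CH2:9]`

Look at the six atoms N1, B3, C7, C4, C6 and C9, the ring in which the bonds change at the saddle point. Here is the step as drawn: `CN(C)C(=O)C[N+:1]([B-:3](F)(F)[CH2:7][CH:4]=[CH2:6])=[CH2:9]>>CN(C)C(=O)C[N:1]([B:3](F)F)[CH2:9][CH2:6][CH:4]=[CH2:7]`. What can you read off the left side? N1 carries the positive charge and a double bond to C9, and it also holds a methylene group bearing the dimethylamide group. B3 is bonded to N1 and carries the negative charge, two fluorines and an allyl group bound through C7, with a double bond between C4 and C6. And the right side? The new bond C6-C9 forms and C7-B3 breaks. C6-C4 drops to a single bond, C4-C7 rises to a double bond, and N1-C9 drops to a single bond. N1 and B3 carry no formal charge there. The step drawn here, read from left to right, is a transfer of the allyl group from boron to the imine carbon within the adduct of an allylborane with an imine, over a ring of six, giving an aminoborane. In the calculation, those six atoms stand as a chair at the saddle point.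

The saddle point and the minima on both sides were optimised at B3LYP-D3(BJ)/def2-SVP, and each other level you meet today is a single point on those geometries. What is open at this stage? How high is the barrier, how far does that number differ from level to level, and what becomes of the reaction energy?

Begin at the level of the geometries. Unless something else is named, barriers are counted from the reactant at its lowest located minimum and given in electronic energy, in the gas phase, at B3LYP-D3(BJ)/def2-SVP. The calculation gives the step a barrier of 4.2 kcal/mol in electronic energy above the reactant at its lowest located minimum at B3LYP-D3(BJ)/def2-SVP in the gas phase. Across the whole step you have a reaction energy of -23.7 kcal/mol in electronic energy between the reactant and the product, each at its lowest located minimum at B3LYP-D3(BJ)/def2-SVP in the gas phase.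

The single points come one functional after another, and the functional with three basis sets comes at the end. Here the step has a barrier of 4.4 kcal/mol in electronic energy above the reactant at its lowest located minimum at M06-2X/6-31G(d)//B3LYP-D3(BJ)/def2-SVP in the gas phase. What of the two ends of the step? There you find a reaction energy of -26.3 kcal/mol in electronic energy between the reactant and the product, each at its lowest located minimum at M06-2X/6-31G(d)//B3LYP-D3(BJ)/def2-SVP in the gas phase. With B3LYP-D3(BJ)/def2-SVP as the reference, M06-2X/6-31G(d)//B3LYP-D3(BJ)/def2-SVP moves the barrier, counted from the reactant at its lowest located minimum, by no more than 0.2 kcal/mol, in electronic energy in the gas phase: the two values count as about the same.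

And the next functional? Then comes a barrier of 2.8 kcal/mol in electronic energy above the reactant at its lowest located minimum at PBE0-D3(BJ)/def2-TZVP//B3LYP-D3(BJ)/def2-SVP in the gas phase. The two ends of the step now stand at a reaction energy of -25.4 kcal/mol in electronic energy between the reactant and the product, each at its lowest located minimum at PBE0-D3(BJ)/def2-TZVP//B3LYP-D3(BJ)/def2-SVP in the gas phase. With B3LYP-D3(BJ)/def2-SVP as the reference, PBE0-D3(BJ)/def2-TZVP//B3LYP-D3(BJ)/def2-SVP gives a barrier, counted from the reactant at its lowest located minimum, that is 1.4 kcal/mol lower, in electronic energy in the gas phase.

Now keep one functional and change the basis set, three times over. The opening member of the three uses the basis set of the optimisation. You get a barrier of 5.5 kcal/mol in electronic energy above the reactant at its lowest located minimum at ωB97X-D/def2-SVP//B3LYP-D3(BJ)/def2-SVP in the gas phase. Beside it stands a reaction energy of -26.8 kcal/mol in electronic energy between the reactant and the product, each at its lowest located minimum at ωB97X-D/def2-SVP//B3LYP-D3(BJ)/def2-SVP in the gas phase. With B3LYP-D3(BJ)/def2-SVP as the reference, ωB97X-D/def2-SVP//B3LYP-D3(BJ)/def2-SVP gives a barrier, counted from the reactant at its lowest located minimum, that is 1.3 kcal/mol higher, in electronic energy in the gas phase.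

What about the second basis set? It brings a barrier of 6.4 kcal/mol in electronic energy above the reactant at its lowest located minimum at ωB97X-D/def2-TZVP//B3LYP-D3(BJ)/def2-SVP in the gas phase. Alongside comes a reaction energy of -26.8 kcal/mol in electronic energy between the reactant and the product, each at its lowest located minimum at ωB97X-D/def2-TZVP//B3LYP-D3(BJ)/def2-SVP in the gas phase. With B3LYP-D3(BJ)/def2-SVP as the reference, ωB97X-D/def2-TZVP//B3LYP-D3(BJ)/def2-SVP gives a barrier, counted from the reactant at its lowest located minimum, that is 2.2 kcal/mol higher, in electronic energy in the gas phase.

And the third basis set? It brings a barrier of 6.6 kcal/mol in electronic energy above the reactant at its lowest located minimum at ωB97X-D/6-311+G(d,p)//B3LYP-D3(BJ)/def2-SVP in the gas phase. With it you have a reaction energy of -25.3 kcal/mol in electronic energy between the reactant and the product, each at its lowest located minimum at ωB97X-D/6-311+G(d,p)//B3LYP-D3(BJ)/def2-SVP in the gas phase. With B3LYP-D3(BJ)/def2-SVP as the reference, ωB97X-D/6-311+G(d,p)//B3LYP-D3(BJ)/def2-SVP gives a barrier, counted from the reactant at its lowest located minimum, that is 2.4 kcal/mol higher, in electronic energy in the gas phase.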